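The forecaster thought at once of a dipole adding across a double bond, with both new bonds expected to be partly made at one saddle point. The structures themselves show what has to happen. The reaction is `CC(C)[C:8]#[N+:6][O-:5].C[C:2](C(F)(F)F)=[CH2:9]>>CC(C)[C:8]1=[N:6][O:5][CH2:9][C@:2]1(C)C(F)(F)F`, and partner A is `CC(C)[C:8]#[N+:6][O-:5]`, which bears O5, N6 and C8, and partner B is `[CH2:9]=[C:2](C)C(F)(F)F`, which bears C2 and C9. C8-C2 forms and O5-C9 forms, so a ring of five atoms closes, made up of C8, N6, O5, C9 and C2. In the product C2 carries a methyl group, a trifluoromethyl group and two ring neighbours, while C9 is a methylene carbon next to the ring oxygen. C8 keeps its isopropyl group.

How high would the barrier be? The forecaster judged this orientation to be the harder one of the two that can be drawn. It reasoned that C8 would have to approach a carbon that already bears two groups and becomes quaternary, and that the isopropyl group on C8 would add to the difficulty at that bond. It also argued that the trifluoromethyl group should pull density out of the alkene, so that C9 would be the natural partner of the dipole carbon and sending the oxygen there should work against the polarisation of the double bond, but this argument is probably mistaken, since such a pull would make C9 the electrophilic end, a match for the dipole's nucleophilic oxygen. The forecaster therefore expected a barrier above that of an unencumbered addition of this kind. It assumed that the complex would already have paid for the loss of translational freedom.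

How long would the two forming bonds be at the saddle point? The forecaster reasoned that the surroundings of C2 should keep the carbon-carbon distance long, while the bond from oxygen to the open methylene end could develop readily. It expected C8-C2 to come out slightly the shorter of the two, since the forecaster thought the dipole carbon the intrinsically more reactive end.

Where on the path would the saddle point lie? The forecaster pictured two long distances and an unfinished ring, and it concluded that the transition state should be central.

Now the calculation, beginning with geometry. The optimised saddle point has C8-C2 at 2.26 Å at the transition state. The forecast of 2.25 Å for C8-C2 is 0.01 Å shorter than the calculated value and counts as a hit.

The other closing contact is the one to oxygen, and the same structure shows O5-C9 at 2.18 Å. For this bond, the forecast of 2.32 Å for O5-C9 is 0.14 Å longer than the calculated value and counts as a hit. The guess that C8-C2 would be the shorter of the two forming bonds, however, does not hold.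

The next question is how much bonding those distances carry. A convention is needed: the bond orders are of Wiberg's kind, in the IAO basis and the charges are IAO charges, at B3LYP-D3(BJ)/def2-SVP. By this measure, the bond order of C8-C2 at the transition state, 0.29, and that of O5-C9, 0.29, are about the same. Expressed as progress, the two forming bonds have made 30% of their change in bond order on average at the transition state. On the position of the saddle point along the path, the blind forecast that the transition state would be central does not hold: the saddle point is early.

The height of the climb remains. The convention comes once: energies are given in free energy (low modes after Grimme, 1 M) at ωB97X-D/def2-TZVP//B3LYP-D3(BJ)/def2-SVP in the gas phase, unless something else is named, and a barrier is counted from the complex of the two partners. The computed path leads over a 22.6 kcal/mol barrier in free energy (low modes after Grimme, 1 M) above the complex of the two partners at ωB97X-D/def2-TZVP//B3LYP-D3(BJ)/def2-SVP in the gas phase. The blind forecast of 24.5 kcal/mol for the barrier in free energy (low modes after Grimme, 1 M) above the complex of the two partners at ωB97X-D/def2-TZVP//B3LYP-D3(BJ)/def2-SVP in the gas phase lies 1.9 kcal/mol over the calculated value and counts as a hit.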